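`C=C/[CH:5]=[CH:8]\[CH:7]=[CH:4]/[CH2:6]C1CCC1>>C=C[CH2:5]/[CH:8]=[CH:7]\[CH:4]=[CH:6]\C1CCC1`

`C=C/[CH:5]=[CH:8]\[CH:7]=[CH:4]/[CH2:6]c1ccc(C#N)cc1>>C=C[CH2:5]/[CH:8]=[CH:7]\[CH:4]=[CH:6]\c1ccc(C#N)cc1`

The two reactions shown share their class: either one, taken from left to right as drawn, is a [1,5]-sigmatropic hydrogen shift.

Single change between the two structures: the group on C6, a cyclobutyl group in the cyclobutyl member and a 4-cyanophenyl group in the 4-cyanophenyl member. Everything else in these notes goes for both members. Left-hand side: an open chain of seven carbons with three double bonds, C8-C5 and C4-C7 among them. The chain ends in C6, a saturated carbon carrying the group, H6 and a second hydrogen. Right-hand side: an isomer on the same seven carbons, and now C5 is the saturated carbon, carrying the former H6 and one other hydrogen.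

Bond changes, told once. H6-C5 forms. H6-C6 breaks. C6-C4 rises to a double bond. C7-C8 rises to a double bond. C4-C7 drops to a single bond. C8-C5 drops to a single bond.

Now the group. It is bonded directly to C6 on both sides, which puts it on an atom whose bonds change. On the left, C6 is the carbon bearing H6; on the right, C6 is one end of the C6-C4 double bond. Counted along the chain, C4, C7 and C8 lie between C6 and C5. In the cyclobutyl member, one carbon of the four-membered ring is bonded to C6. In the 4-cyanophenyl member, the ring carbon bonded to C6 lies opposite the ring carbon with the cyano group.

The level B3LYP-D3(BJ)/def2-SVP and the gas phase are common to the four reaction energies; structures are not part of the comparison: reactants and products are those of B3LYP-D3(BJ)/def2-SVP, and so are the harmonic frequencies; either member's reaction energy is a difference between the reactant and the product, each at its lowest located minimum: right-hand side less left-hand side; reaction energies are ranked with their signs, the more negative being the lower, and not ranked at 1.0 kcal/mol or less apart; a molecule's zero-point-corrected energy takes in, beside the electronic energy, the energy that its harmonic vibrations keep at absolute zero.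

In electronic energy the reaction energy of the cyclobutyl member is 4.9 kcal/mol and that of the 4-cyanophenyl member 0.7 kcal/mol: the 4-cyanophenyl member is lower in reaction energy by 4.2 kcal/mol.

For the reaction energy in the zero-point-corrected energy the calculation returns 4.4 kcal/mol for the cyclobutyl member and 0.5 kcal/mol for the 4-cyanophenyl member; the difference comes to 3.9 kcal/mol, and the lower value belongs to the 4-cyanophenyl member.

The difference, the 4-cyanophenyl member's reaction energy less the cyclobutyl member's, is what a formal exchange would cost or give: the 4-cyanophenyl member's reaction forwards together with the cyclobutyl member's backwards.

As the kind of energy changes, the cyclobutyl member's reaction energy shifts by -0.5 kcal/mol, the 4-cyanophenyl member's by -0.2 kcal/mol; with its sign, the difference is -4.2 kcal/mol before and -3.9 kcal/mol after the change, 0.3 kcal/mol apart.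

Within the class (206 counted pairs from 137 reactions), 0.1 kcal/mol is the median size of a difference's change, 0.2 kcal/mol that of a reaction energy's shift; in eight pairs out of ten the change is 0.2 kcal/mol or less; a lower member can be named in electronic energy in 120 pairs: in the zero-point-corrected energy the same member is lower in 112, the other in none, and the call is too close in 8; this pair was itself counted for the class.

If a pair is a new one of this class, no correction is applied: the difference in electronic energy is taken over in the zero-point-corrected energy, and eight times out of ten that misses by 0.2 kcal/mol or less; in 112 of the 120 ranked pairs the lower member stays the same; single reaction energies are shifted at least twice as much, 0.2 kcal/mol against 0.1 kcal/mol in the median; whether the harmonic treatment is right in itself, these counts do not say.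

For this pair the rule is off by 0.3 kcal/mol, a miss outside the 0.2 kcal/mol that covers eight pairs in ten; and the 4-cyanophenyl member keeps the lower reaction energy from electronic energy to the zero-point-corrected energy.

How often such an estimate holds was counted on some computed cases of the class; for further cases it may hold less often.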